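In `C=[C:2]1[O:9][C:3](=O)[C@:4]1(C)C(=O)OCC>>C=[C:2]=[O:9].CCOC(=O)[C:4](C)=[C:3]=O`, C4 carries a methyl group and an ethyl ester group, C3 next to it carries a carbonyl oxygen, and C2 on its other side carries a methylene end. As drawn, from left to right, this step is a [2+2] cycloreversion of a 4-alkylidene beta-lactone to two ketenes.

What does the reactant hold? In `C=[C:2]1[O:9][C:3](=O)[C@:4]1(C)C(=O)OCC`, a four-membered ring runs through C2, O9, C3 and C4. O9 is the ring oxygen, bonded to C2 and to C3, and with the carbonyl oxygen on C3 it forms the lactone link. C2 is joined by a double bond to its methylene carbon outside the ring. C4 is a quaternary carbon: its four bonds go to C2, C3, the methyl group and the ester carbonyl carbon, and it is the one stereocentre drawn. None of the four ring atoms bears a hydrogen, and no atom bears a formal charge.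

Which bonds of the ring are lost? C4-C2 breaks, and C3-O9 breaks. These two bonds lie on opposite sides of the ring and share no atom.

What becomes of the other two ring bonds? C4-C3 rises to a double bond, and O9-C2 rises to a double bond.

What comes apart? One molecule becomes two, with nothing added and nothing lost. In `C=[C:2]=[O:9]`, the parent ketene, C2 now bears its methylene end and a doubly bonded O9. In `CCOC(=O)[C:4](C)=[C:3]=O`, C3 bears its carbonyl oxygen and a double bond to C4, and C4 bears the methyl and ethyl ester groups and is a stereocentre no longer.

The geometries come from B3LYP-D3(BJ)/def2-SVP; the barriers, electronic energies in the gas phase, count from the reactant at its lowest located minimum. 48.8 kcal/mol at M06-2X/def2-TZVP, 49.3 kcal/mol at ωB97M-V/def2-TZVP: this step's barrier moves by +0.5 kcal/mol between the two. Its class, 55 steps computed alike, has a median of +0.5 kcal/mol for that change, with eight of ten from +0.1 kcal/mol to +1.0 kcal/mol: this step lies inside that span. A small median move, +0.5 kcal/mol: what counts on a next step of this class computed alike is the allowance, 0.5 kcal/mol around the barrier at M06-2X/def2-TZVP with the median added: it held in eight of ten or more of these steps. For this step the sum is 49.3 kcal/mol and the barrier at ωB97M-V/def2-TZVP 49.3 kcal/mol: 0.0 kcal/mol apart, within the allowance; taken as it is, the barrier at M06-2X/def2-TZVP misses that at ωB97M-V/def2-TZVP by 0.5 kcal/mol; this step is one of the 55 steps counted.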